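`CC(=O)[C:1]#[N+:5][O-:8].c1cncc([CH:4]=[CH2:7])c1`

Student: I have one saddle point for this cycloaddition, so how high is its barrier once I change the level of theory?

Tutor: Begin with the ring of five reacting atoms at the saddle point: C1, N5 and O8 from one molecule, C7 and C4 from the other. The whole change is `CC(=O)[C:1]#[N+:5][O-:8].c1cncc([CH:4]=[CH2:7])c1>>CC(=O)[C:1]1=[N:5][O:8][CH2:7][C@H:4]1c1cccnc1`. The three-atom partner is `CC(=O)[C:1]#[N+:5][O-:8]`, where an acetyl group stands on C1, N5 carries the formal positive charge and O8 the formal negative one. The two-atom partner is `c1cncc([CH:4]=[CH2:7])c1`, a vinyl group on a pyridine ring: C4 bears the ring and C7 is the methylene end.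

Now read the bonds off the drawings. C1-C4 forms. O8-C7 forms. C1-N5, drawn triple at the start, is drawn double in `CC(=O)[C:1]1=[N:5][O:8][CH2:7][C@H:4]1c1cccnc1`. C4-C7 drops to a single bond. In the product C4 holds the pyridyl group and sits next to the carbon that carries the acetyl group, while C7 is bonded to oxygen.

The structures were each optimised once: the saddle point and the minima on both sides of it. Every other level is a single energy evaluation on those same structures. That leaves three questions. How high is the barrier at the level that found the geometries? What does the second functional give with the same basis set, and then with the other basis set? By how much does each number move away from the starting one?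

A convention comes before any energy: energies are given in electronic energy at B3LYP-D3(BJ)/def2-SVP in the gas phase, unless something else is named, and a barrier is counted from the separated molecules.

For the barriers, the calculation gives this result: on the geometries optimised at B3LYP-D3(BJ)/def2-SVP, the saddle point's and those of the minima on both sides, the barrier in electronic energy above the separated molecules in the gas phase comes to 11.5 kcal/mol at ωB97X-D/def2-SVP, 14.4 kcal/mol at ωB97X-D/def2-TZVP and 8.3 kcal/mol at B3LYP-D3(BJ)/def2-SVP.

The reaction energy takes the same route through the levels. At the geometry's own level the calculation gives a reaction energy of -44.4 kcal/mol in electronic energy between the separate, relaxed molecules of the two sides at B3LYP-D3(BJ)/def2-SVP in the gas phase. With the second functional it gives a reaction energy of -51.4 kcal/mol in electronic energy between the separate, relaxed molecules of the two sides at ωB97X-D/def2-SVP//B3LYP-D3(BJ)/def2-SVP in the gas phase. With the other basis set it gives a reaction energy of -46.9 kcal/mol in electronic energy between the separate, relaxed molecules of the two sides at ωB97X-D/def2-TZVP//B3LYP-D3(BJ)/def2-SVP in the gas phase.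

Now the shifts of the barrier, in the same order of levels. According to the calculation, going from B3LYP-D3(BJ)/def2-SVP to ωB97X-D/def2-SVP//B3LYP-D3(BJ)/def2-SVP, in electronic energy in the gas phase, raises the barrier, counted from the separated molecules, by 3.2 kcal/mol. Likewise, going from B3LYP-D3(BJ)/def2-SVP to ωB97X-D/def2-TZVP//B3LYP-D3(BJ)/def2-SVP, in electronic energy in the gas phase, raises the barrier, counted from the separated molecules, by 6.1 kcal/mol.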